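`F[C:7]([CH:2]=[CH2:1])=[CH2:8].C/[N:9]=[CH:6]/C1CC1`

Your question: what does the group on C6 do to the climb when an imine and a fluorinated diene close a ring?

Take the drawing of one member in hand: `F[C:7]([CH:2]=[CH2:1])=[CH2:8].C/[N:9]=[CH:6]/C1CC1>>C[N:9]1[CH2:1][CH:2]=[C:7](F)[CH2:8][C@H:6]1C1CC1`. The diene is `F[C:7]([CH:2]=[CH2:1])=[CH2:8]`. Its fluorine sits on C7, an inner carbon, and C7 is bonded to the end methylene C8 on one side and to C2 on the other. C2 carries a hydrogen and leads to the other end methylene, C1, which bears no group at all. The partner is an imine, here `C/[N:9]=[CH:6]/C1CC1`. Its nitrogen N9 carries a methyl group, and its carbon C6 carries a hydrogen and the group that this series varies. Everything else is the same in all four members.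

Which bonds must change? Two bonds form: C8-C6 forms between the diene end next to the fluorine and the imine carbon, and C1-N9 forms between the other diene end and the imine nitrogen. Read along the product, `C[N:9]1[CH2:1][CH:2]=[C:7](F)[CH2:8][C@H:6]1C1CC1`, and you count a ring of six atoms: N9, C1, C2, C7, C8 and C6. C6-N9 drops to a single bond, C8-C7 and C2-C1 each drop to a single bond, and C7-C2 rises to a double bond. The fluorine stays on C7, now part of the one carbon-carbon double bond of the ring.

Now the four groups, each bonded straight to C6, the carbon that receives C8. The cyclopropyl member, `C/[N:9]=[CH:6]/C1CC1`, has a three-membered carbon ring there. The 4-pyridyl member, `C/[N:9]=[CH:6]/c1ccncc1`, has a six-membered ring with a nitrogen opposite the point of attachment, and its ring double bonds stand one single bond away from the C6-N9 double bond. The ethyl member, `CC/[CH:6]=[N:9]/C`, has an open two-carbon chain. The 1,3-dioxolan-2-yl member, `C/[N:9]=[CH:6]/C1OCCO1`, has a five-membered ring, attached through the carbon that lies between its two oxygens. Grouped as drawn, three of the four put a ring on C6 and one puts a chain. Among the three rings, only the 4-pyridyl group has double bonds, and only the 1,3-dioxolan-2-yl group has oxygen.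

Before any energy, look at what a forecaster made of these drawings alone. The forecaster reasoned that the barrier would follow how well the group makes C6 electrophilic. The forecaster expected that the 4-pyridyl group would pull electron density out of the imine and give the lowest barrier. The forecaster reasoned that the two oxygens of the 1,3-dioxolan-2-yl group would withdraw density through the bonds and place that member second. The forecaster judged that the cyclopropyl group would be a weak donor whose bent bonds might partly make up for that, and that this member would sit third. The ethyl group should act as a plain donor with no such help, and that should leave it with the highest barrier.

Energies come in here. The level is ωB97M-V/def2-TZVP//B3LYP-D3(BJ)/def2-SVP in the gas phase, the energies are given in electronic energy and a barrier is counted from the separated molecules, unless something else is named. Now the sequence of the four climbs. The blind forecast that the barriers would rise in the order the 4-pyridyl member, the 1,3-dioxolan-2-yl member, the cyclopropyl member and the ethyl member holds as far as the calculation tells them apart: in rising order of the barrier in electronic energy above the separated molecules at ωB97M-V/def2-TZVP//B3LYP-D3(BJ)/def2-SVP in the gas phase: the 1,3-dioxolan-2-yl member, 21.0 kcal/mol, and the 4-pyridyl member, 21.7 kcal/mol, about the same; the cyclopropyl member, 23.5 kcal/mol, and the ethyl member, 23.6 kcal/mol, about the same. For the spread, the calculation has a range of 2.6 kcal/mol between the lowest and the highest value of the barrier in electronic energy above the separated molecules at ωB97M-V/def2-TZVP//B3LYP-D3(BJ)/def2-SVP in the gas phase in the series. Beside it stands a range of 5.4 kcal/mol between the lowest and the highest value of the barrier in electronic energy above the separated molecules at B3LYP-D3(BJ)/def2-SVP in the gas phase in the series.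

What else changes from member to member? Start with the energy of the whole reaction. The closed ring comes out with a reaction energy for the cyclopropyl member of -33.0 kcal/mol in electronic energy between the separate, relaxed molecules of the two sides at ωB97M-V/def2-TZVP//B3LYP-D3(BJ)/def2-SVP in the gas phase. Next stands a reaction energy for the 4-pyridyl member of -31.6 kcal/mol in electronic energy between the separate, relaxed molecules of the two sides at ωB97M-V/def2-TZVP//B3LYP-D3(BJ)/def2-SVP in the gas phase. The calculation then has a reaction energy for the ethyl member of -32.6 kcal/mol in electronic energy between the separate, relaxed molecules of the two sides at ωB97M-V/def2-TZVP//B3LYP-D3(BJ)/def2-SVP in the gas phase. Finally there is a reaction energy for the 1,3-dioxolan-2-yl member of -35.8 kcal/mol in electronic energy between the separate, relaxed molecules of the two sides at ωB97M-V/def2-TZVP//B3LYP-D3(BJ)/def2-SVP in the gas phase. Does the reaction energy go along with the barrier here?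

Among the four members, in two of the three pairs that differ in both, the lower barrier in electronic energy above the separated molecules at ωB97M-V/def2-TZVP//B3LYP-D3(BJ)/def2-SVP in the gas phase goes with the lower reaction energy between the separate, relaxed molecules of the two sides, in the other one with the higher: the two do not go one way together; in one further pair the barrier differs though the reaction energy does not.

Now the C8-C6 distance at the transition state. In rising order of the length of C8-C6 at the transition state: the 1,3-dioxolan-2-yl member, 2.31 Å; the ethyl member, 2.54 Å; the 4-pyridyl member, 2.72 Å, and the cyclopropyl member, 2.72 Å, about the same. Does that distance go along with the barrier?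

Among the four members, in two of the three pairs that differ in both, the lower barrier in electronic energy above the separated molecules at ωB97M-V/def2-TZVP//B3LYP-D3(BJ)/def2-SVP in the gas phase goes with the shorter C8-C6 distance at the transition state, in the other one with the longer: the two do not go one way together; in one further pair the barrier differs though that distance does not.

The other new bond is C1-N9. The optimised structures put C1-N9 at 1.80 Å at the transition state of the cyclopropyl member and C1-N9 at 1.83 Å at the transition state of the 4-pyridyl member. Beside those stand C1-N9 at 1.89 Å at the transition state of the ethyl member and C1-N9 at 2.02 Å at the transition state of the 1,3-dioxolan-2-yl member. Does the C1-N9 distance go along with the barrier?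

Among the four members, in two of the three pairs that differ in both, the lower barrier in electronic energy above the separated molecules at ωB97M-V/def2-TZVP//B3LYP-D3(BJ)/def2-SVP in the gas phase goes with the longer C1-N9 distance at the transition state, in the other one with the shorter: the two do not go one way together; in one further pair the barrier differs though that distance does not.

One further measure remains. The bond orders are of Wiberg's kind, in the IAO basis, at B3LYP-D3(BJ)/def2-SVP. Take the cyclopropyl member. C8-C6 has made 19% of its change in bond order at the transition state of the cyclopropyl member, and C1-N9 has made 56% of its change in bond order. C1-N9 is further along than C8-C6 at the transition state of the cyclopropyl member. Now the 4-pyridyl member. C8-C6 has made 18% of its change in bond order at the transition state of the 4-pyridyl member, and C1-N9 has made 54% of its change in bond order. At the transition state of the 4-pyridyl member, C8-C6 is less advanced than C1-N9. The ethyl member comes next. C8-C6 has made 24% of its change in bond order at the transition state of the ethyl member, and C1-N9 has made 50% of its change in bond order. At the transition state of the ethyl member, C8-C6 is less advanced than C1-N9. Then the 1,3-dioxolan-2-yl member. C8-C6 has made 33% of its change in bond order at the transition state of the 1,3-dioxolan-2-yl member, and C1-N9 has made 43% of its change in bond order. Where on the path does the transition state sit? The transition state is early in all four members.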